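Which bonds change in this reaction, what sits at its reacting atoms, and how high is its barrier? In `CCCC[C@:4]1([Cl:8])[N:3]=[N:7]1>>CCCC[C:4][Cl:8].[N:3]#[N:7]`, the ring carbon C4 carries two groups beyond its ring bonds: the chlorine atom Cl8 and a straight butyl chain. The step drawn here, read from left to right, is a loss of dinitrogen from a diazirine to a carbene. The reactant `CCCC[C:4]1([Cl:8])[N:3]=[N:7]1` holds one ring of three atoms. Those atoms are C4, N3 and N7. N3 and N7 are joined to each other by a double bond, and each is joined to C4 by a single bond. Neither nitrogen bears any further group. C4 has four neighbours, namely N3, N7, Cl8 and the methylene end of the chain, but the two nitrogens differ only in their labels, so it is not a stereocentre. Two bonds break in this step: C4-N3 and C4-N7. They are the two ring bonds at C4, so the ring opens at both of them and is gone from the products. No bond forms between atoms that were apart in the reactant. N3 and N7 stay bonded to each other and make up the product `[N:3]#[N:7]`, where N3-N7 is drawn as a triple bond in place of the double bond of the ring. C4-Cl8 is drawn as a single bond on both sides. The butyl chain holds no labelled atom, and its bonds stay as drawn. What is new in the other product, `CCCC[C:4][Cl:8]`, is the carbene centre C4, which bears two groups, Cl8 and the chain. Counted from the reactant at its lowest located minimum; in this class one molecule passes through the saddle point; all at B3LYP-D3(BJ)/def2-SVP in the gas phase, the geometries and harmonic frequencies too. Added here is the change in zero-point energy, the energy that a molecule's vibrations keep even at absolute zero. 34.7 kcal/mol in electronic energy, 32.2 kcal/mol with zero-point energy: a correction of -2.5 kcal/mol. 53 reactions of the class are counted: their median correction is -2.0 kcal/mol, and four of five run from -2.4 kcal/mol to -1.7 kcal/mol. A margin of 0.4 kcal/mol around the electronic barrier less 2.0 kcal/mol took in at least four in five of these reactions: keep it for a further reaction. Here: 32.7 kcal/mol with the median correction, 32.2 kcal/mol by the calculation: 0.5 kcal/mol apart, outside the margin.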